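I start with the drawing: `C=C[O-:8].CCO[C:5]1=[CH:4][C:1](=O)CCC1>>C=C[O:8][C@@:5]1(OCC)CCC[C:1]([O-])=[CH:4]1`. C5 carries an ethoxy group and a double bond to C4. C4 carries one hydrogen and stands next to C1, and C1 carries the carbonyl oxygen. The ring has six atoms. The other three ring atoms are methylene carbons, and the drawing leaves them alone. The small partner is a vinyl group on O8, and O8 bears the negative charge.

Now the right-hand side. O8-C5 forms. C5-C4 drops to a single bond. C4-C1 rises to a double bond. C5 then holds two oxygens, the ethoxy oxygen and O8. The bond from C1 to its oxygen drops to a single bond, and that oxygen now carries the negative charge. As drawn, from left to right, this step is a conjugate addition to an unsaturated carbonyl compound.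

The drawing gives me no energies, and I have four questions. How high is the barrier? From which point do I count it? What happens to that number at other levels of theory? And where does the step end?

I fix the terms here: the level is ωB97M-V/def2-TZVP//B3LYP-D3(BJ)/ma-def2-SVP (with p functions on hydrogen) in a conductor-like polarizable continuum model of dimethyl sulfoxide and the energies are given in electronic energy, unless something else is named; a barrier is counted from the separated molecules; the geometries were optimised in that medium too. For the new O8-C5 bond, the calculation finds an 8.0 kcal/mol barrier in electronic energy above the separated molecules at ωB97M-V/def2-TZVP//B3LYP-D3(BJ)/ma-def2-SVP (with p functions on hydrogen) in a conductor-like polarizable continuum model of dimethyl sulfoxide.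

I commit to that, and now I look at its zero. Two partners can start apart, or from the complex that they form. That complex is a starting point of its own. The same saddle point carries an 11.9 kcal/mol barrier in electronic energy above the complex of the two partners at ωB97M-V/def2-TZVP//B3LYP-D3(BJ)/ma-def2-SVP (with p functions on hydrogen) in a conductor-like polarizable continuum model of dimethyl sulfoxide. How far apart do the two zeros lie at the level of the geometries? Counted from the complex of the two partners the barrier in electronic energy at B3LYP-D3(BJ)/ma-def2-SVP (with p functions on hydrogen) in a conductor-like polarizable continuum model of dimethyl sulfoxide is 3.2 kcal/mol higher than counted from the separated molecules. The depth of the complex is no sharp number here: in a double-zeta basis close partners borrow each other's basis functions, and that lowers both the complex and the transition state by a few kcal/mol against the separated molecules.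

I leave that remark with that one level and move on. Next I hold the geometries still and change only the level. Side by side, the barrier in electronic energy above the separated molecules in a conductor-like polarizable continuum model of dimethyl sulfoxide, always with the saddle point and the minima on both sides as optimised at B3LYP-D3(BJ)/ma-def2-SVP (with p functions on hydrogen), comes to 10.7 kcal/mol at B3LYP-D3(BJ)/ma-def2-SVP (with p functions on hydrogen), 8.9 kcal/mol at PBE0-D3(BJ)/def2-TZVP, 11.3 kcal/mol at ωB97X-D/def2-TZVP and 8.0 kcal/mol at ωB97M-V/def2-TZVP.

The medium is the last thing I vary. I take three media, one at a time, on the same geometries. I begin here: going from the gas phase to a conductor-like polarizable continuum model of dichloromethane at B3LYP-D3(BJ)/ma-def2-SVP (with p functions on hydrogen), both on the geometries optimised in a conductor-like polarizable continuum model of dimethyl sulfoxide, in electronic energy, raises the barrier, counted from the separated molecules, by 17.6 kcal/mol. Then the medium of the geometry: going from the gas phase to a conductor-like polarizable continuum model of dimethyl sulfoxide at B3LYP-D3(BJ)/ma-def2-SVP (with p functions on hydrogen), both on the geometries optimised in a conductor-like polarizable continuum model of dimethyl sulfoxide, in electronic energy, raises the barrier, counted from the separated molecules, by 19.4 kcal/mol. And the third one: going from the gas phase to a conductor-like polarizable continuum model of water at B3LYP-D3(BJ)/ma-def2-SVP (with p functions on hydrogen), both on the geometries optimised in a conductor-like polarizable continuum model of dimethyl sulfoxide, in electronic energy, raises the barrier, counted from the separated molecules, by 19.6 kcal/mol.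

That leaves the last question, the far end of the path. The step has a reaction energy in electronic energy between the minima at the two ends of the path at B3LYP-D3(BJ)/ma-def2-SVP (with p functions on hydrogen) in a conductor-like polarizable continuum model of dimethyl sulfoxide that comes to 10.1 kcal/mol. The same step shows a reaction energy in electronic energy between the minima at the two ends of the path at ωB97M-V/def2-TZVP//B3LYP-D3(BJ)/ma-def2-SVP (with p functions on hydrogen) in a conductor-like polarizable continuum model of dimethyl sulfoxide that comes to 5.4 kcal/mol.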